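Question: how high is the barrier, and what does the transition state look like, when `N/[CH:5]=[N:1]\O` and `C=[CH:3][NH2:9]` combine to `C=CN(O)C(N)N`?

The forecaster could see the two drawn reactants, the drawn product and the list of bonds that change. It could see no energy, no optimised geometry and no bond order. The drawn structures say this much. Partner A is `N/[CH:5]=[N:1]\O`, which bears N1 and C5, and partner B is `C=[CH:3][NH2:9]`, which bears C3 and N9. The amino nitrogen N9 leaves the vinyl carbon C3 and ends up on C5. N1, which carries the hydroxyl group, takes the vacated place on C3. In labels, C5-N9 forms, N1-C3 forms and N9-C3 breaks. The four reacting atoms N1, C5, N9 and C3 make a ring of four atoms at the transition state. The carbon-carbon double bond of partner B is drawn unchanged on both sides.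

The forecaster reasoned that a four-centre exchange across a double bond would be costly in orbital terms. It expected the poor overlap in so small a ring to add to the cost. The forecaster thought that the lone pair on N9 could start to bond to C5 while N9 was still attached to C3, and it expected this to ease the climb only in part. The forecaster pictured the new bond to C5 as moderately developed, and it pictured the old bond to C3 as clearly stretched. The forecaster judged that the overall energy change should be small, so it expected a saddle point about midway between the two sides.

Now the calculation, beginning with geometry. The optimised saddle point has a single imaginary frequency of 315i cm-1, and it shows C5-N9 at 1.63 Å at the transition state. On this forming bond, the forecast of 1.85 Å for C5-N9 came out 0.22 Å too long. The bond that gives way is found as N9-C3 at 1.52 Å, against N9-C3 at 1.38 Å at the reactant end of the path. The blind forecast of 1.95 Å for N9-C3 at the transition state came out 0.43 Å too long. The third changing bond appears as N1-C3 at 1.86 Å.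

How far have the bonds come? A word on terms: by bond order is meant the Wiberg bond order in the IAO basis, by charge the IAO charge, at B3LYP-D3(BJ)/def2-SVP. By that measure, C5-N9 has covered 70% of the way to its product bond order at the transition state. Next, N1-C3 has covered 46% of the way to its product bond order, and N9-C3 has covered 26% of the way to its product bond order. On average the three forming and breaking bonds stand at 48% of their change in bond order. As to where the saddle point lies, the blind forecast that the transition state would be central holds: this is a central transition state.

What does the climb cost each molecule? For all that comes now, energies are given in electronic energy at ωB97M-V/def2-TZVP//B3LYP-D3(BJ)/def2-SVP in the gas phase, unless something else is named, and a barrier is counted from the separated molecules. Split into parts, the 34.2 kcal/mol of electronic energy to distort partner A, the 19.6 kcal/mol of electronic energy to distort partner B and the electronic interaction energy of 4.1 kcal/mol between them add up to the barrier of 57.9 kcal/mol in electronic energy above the separated molecules at B3LYP-D3(BJ)/def2-SVP in the gas phase. Another functional on the same geometry yields a barrier of 60.6 kcal/mol in electronic energy above the separated molecules at M06-2X/def2-TZVP//B3LYP-D3(BJ)/def2-SVP in the gas phase. The reference value is a barrier of 59.4 kcal/mol in electronic energy above the separated molecules at ωB97M-V/def2-TZVP//B3LYP-D3(BJ)/def2-SVP in the gas phase. Regarding the height, the blind forecast of 44.0 kcal/mol for the barrier in electronic energy above the separated molecules at ωB97M-V/def2-TZVP//B3LYP-D3(BJ)/def2-SVP in the gas phase came out 15.4 kcal/mol too low.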